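Start with what hangs on the reacting atoms in `COc1ccccc1[C:5](/[CH:3]=[CH:1]\[CH:7]=[CH2:6])=[O:8]`. C5 is a ketone carbon: it carries the oxygen O8, a benzene ring with a methoxy group in the ortho position, and the chain carbon C3. From C3 the chain runs through C1 and C7 to C6, a terminal methylene end with nothing but hydrogens on it. C5 and C7 are drawn on the same side of the C1-C3 double bond. In the product `COc1ccccc1[C:5]1=[CH:3][CH:1]=[CH:7][CH2:6][O:8]1` O8 is tied to C6, so a six-membered ring with one oxygen has closed.

The bookkeeping is short. The new bond C6-O8 forms. C6-C7 drops to a single bond, C1-C3 drops to a single bond, and C5-O8 drops to a single bond. C7-C1 rises to a double bond and C3-C5 rises to a double bond. Nothing breaks outright.

From the structures alone, the forecaster reasoned that this is a ring closure of six electrons running through one cyclic transition state. It therefore expected a single continuous stage with no intermediate on the way. On the height of the climb, the forecaster thought the aryl group on C5 stabilises the ketone, and it reasoned that part of this conjugation would have to be given up. The forecaster argued that the methoxy-bearing ring might make O8 a better nucleophile, but it thought the same ring would make the carbonyl group more reluctant to give up its double bond. The barrier should then sit a bit above that of a plain dienone. The forecaster assumed that ketone and ring product would lie close in energy, so it expected a transition state in the middle of the path.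

Now walk along the path, with two conventions set down beforehand. For the energies, the level is B3LYP-D3(BJ)/def2-SVP in the gas phase and the energies are given in electronic energy, unless something else is named; a barrier is counted from the minimum at the reactant end of the path. For the bonding, charges are IAO charges and bond orders are Wiberg bond orders in the IAO basis.

The thing to watch is the gap between O8 and the methylene carbon C6. On the way to the top, 27% into the stretch of the path in which the bonds change, the electronic energy at B3LYP-D3(BJ)/def2-SVP in the gas phase stands at 15.7 kcal/mol above the minimum at the reactant end of the path; C6-O8 is 2.11 Å long (bond order 0.22).

Where is the top itself? In the calculation, the transition state lies at 44% of the stretch of the path in which the bonds change. The climb comes out as a 17.2 kcal/mol barrier in electronic energy above the minimum at the reactant end of the path at B3LYP-D3(BJ)/def2-SVP in the gas phase. A single-point check on the same geometries gives a 17.7 kcal/mol barrier in electronic energy above the minimum at the reactant end of the path at ωB97M-V/def2-TZVP//B3LYP-D3(BJ)/def2-SVP in the gas phase.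

Past the top, look again at the same pair of atoms: 74% into the stretch of the path in which the bonds change, the electronic energy at B3LYP-D3(BJ)/def2-SVP in the gas phase stands at 10.2 kcal/mol above the minimum at the reactant end of the path; C6-O8 is 1.69 Å long (bond order 0.74).

That leaves the accounts to settle. On the height of the climb, the blind forecast of 23.0 kcal/mol for the barrier in electronic energy above the minimum at the reactant end of the path at B3LYP-D3(BJ)/def2-SVP in the gas phase was 5.8 kcal/mol too high. As for where the top sits, the blind forecast that the transition state would be central does not hold: judged by how far the bond changes have come, the transition state is early. The forecast that the path would run in one stage holds: the path has a single stage.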